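Which groups sit on the reacting atoms of `C/[N:7]=[CH:8]/[N-:9][N+:4]#[C:3]C1CCC1>>C[n:7]1[cH:8][n:9][n:4][c:3]1C1CCC1`? As drawn, from left to right, this step is a ring closure of an N-imidoyl nitrile imine to a 4H-1,2,4-triazole. Start at N7: it carries a methyl group and stands in a double bond to C8. C8 bears one hydrogen and is joined by a single bond to N9. What is on N9? A formal negative charge, and its other neighbour is N4, with a formal positive charge. N4 is joined to C3 by a triple bond, and C3 carries a cyclobutyl group. You have a chain of five atoms, with N7 at one end and C3 at the other. Which bond has to form? C3-N7, the one new bond, and it joins the two ends of that chain. Write the product with localised bonds and you can read off the others: C8-N7 drops to a single bond, N9-C8 rises to a double bond, and C3-N4 drops to a double bond. What is new in the product? A neutral five-membered ring, in which N7 bears its methyl group and C3 its cyclobutyl group. One level throughout, B3LYP-D3(BJ)/def2-SVP, gas phase, geometries and harmonic frequencies included; in this class one molecule passes through the saddle point; each barrier is taken from the reactant at its lowest located minimum. To the electronic barrier is added the change in zero-point energy, the energy that a molecule's vibrations keep even at absolute zero. A correction of -0.5 kcal/mol leads from this step's barrier of 6.4 kcal/mol in electronic energy to 5.9 kcal/mol with zero-point energy. In the 65 steps counted for this class the median correction is -0.5 kcal/mol, four in five from -0.6 kcal/mol to -0.4 kcal/mol; this step's correction lies inside that range. The class's lesson for a further step: electronic barrier less 0.5 kcal/mol for the barrier with zero-point energy; a margin of 0.1 kcal/mol covered at least four in five counted steps. Here: 6.4 kcal/mol less 0.5 kcal/mol leaves 5.9 kcal/mol, against 5.9 kcal/mol computed: 0.0 kcal/mol apart, inside the margin.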